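`O=[C:8]1[O:9][C@H:7]2[CH:10]=[CH:1][C@:3]1(C(F)(F)F)[CH:2]=[C:4]2c1ncco1>>O=[C:8]=[O:9].FC(F)(F)[c:3]1[cH:1][cH:10][cH:7][c:4](-c2ncco2)[cH:2]1`

`CC(C)(C)[C:4]1=[CH:2][C@:3]2(C(F)(F)F)[C:8](=O)[O:9][C@H:7]1[CH:10]=[CH:1]2>>O=[C:8]=[O:9].CC(C)(C)[c:4]1[cH:7][cH:10][cH:1][c:3](C(F)(F)F)[cH:2]1`

The pair shown is made of two reactions of a single class: from left to right as drawn, a retro-Diels-Alder loss of carbon dioxide from the bicyclic adduct of a 2-pyrone and an alkyne each time.

One thing changes between the two drawings: the oxazol-2-yl member has an oxazol-2-yl ring on C4, and the tert-butyl member has a tert-butyl group there. The rest of the bookkeeping is the same for both. On the left-hand side stands one bicyclic molecule. Its six-membered carbon ring runs through C3, C1, C10, C7, C4 and C2, with double bonds between C1 and C10 and between C2 and C4. An ester bridge of C8 and O9 spans the ring from C3 to C7. On the right-hand side stand two molecules: carbon dioxide, built from C8, O9 and the carbonyl oxygen, and a benzene ring made of the six former ring carbons.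

Two bonds are gone, C3-C8 and C7-O9, and no new bond joins atoms that were apart on the left. O9-C8 rises to a double bond. C3-C1, C3-C2, C10-C7 and C7-C4, all single on the left, gain double-bond character in the benzene ring, where C1-C10 and C2-C4 are ring bonds as well.

C4 itself holds neither of the broken bonds. On the left-hand side the changed group sits next to C7, which loses O9, with C2 between C4 and C3, which loses C8. On the right-hand side the group sits on the benzene ring at C4, next to C7, with C2 between it and C3, the carbon bearing the trifluoromethyl group.

The four reaction energies are electronic energies, computed at B3LYP-D3(BJ)/def2-SVP; a difference of 1.0 kcal/mol or less is too close to call; above that, the lower reaction energy is the more negative or less positive one; structures are not part of the comparison: reactants and products are the gas-phase ones in both media; either member's reaction energy is a difference between the separate, relaxed molecules of the two sides: right-hand side less left-hand side.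

In the gas phase, -48.7 kcal/mol is computed as the reaction energy of the oxazol-2-yl member, -46.5 kcal/mol as that of the tert-butyl member; the oxazol-2-yl member's reaction energy is the lower of the two, by 2.2 kcal/mol.

The oxazol-2-yl member has a reaction energy of -47.5 kcal/mol in a conductor-like polarizable continuum model of toluene, the tert-butyl member one of -44.9 kcal/mol; the oxazol-2-yl member's reaction energy is the lower of the two, by 2.6 kcal/mol.

Subtracting the oxazol-2-yl member's reaction energy from the tert-butyl member's gives the energy of a formal exchange: the tert-butyl member's reaction forwards, the oxazol-2-yl member's backwards.

The step from the gas phase to the conductor-like model of toluene changes the reaction energy of the oxazol-2-yl member by +1.2 kcal/mol and that of the tert-butyl member by +1.6 kcal/mol: the difference goes from +2.2 kcal/mol to +2.6 kcal/mol, a change of 0.4 kcal/mol.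

Within the class (326 counted pairs from 245 reactions), by size, reaction energies shift by 1.6 kcal/mol in the median and differences change by 0.1 kcal/mol; eight in ten differences change by no more than 0.3 kcal/mol; of 247 pairs with a lower member in the gas phase, that member is still the lower in the conductor-like model of toluene in 239, the other one in none, and the call is too close in 8; this pair is part of that count.

If the pair is a new one of this class, the difference in the gas phase is kept as the estimate in the conductor-like model of toluene, with 0.3 kcal/mol either way covering eight cases out of ten; the lower member stays the lower in 239 of 247 pairs that can be ranked; the 0.1 kcal/mol of a difference compares with 1.6 kcal/mol for a reaction energy on its own: at least double; the 0.3 kcal/mol reflects how the differences scatter, not how accurate the continuum model is.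

This pair's own difference changes by 0.4 kcal/mol between the two settings, outside the rule's 0.3 kcal/mol; the oxazol-2-yl member stays the lower member, in the gas phase and in the conductor-like model of toluene.

How often such an estimate holds was counted on some computed cases of the class; for further cases it may hold less often.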